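`CC(C)(C)O[C:7](=[CH2:9])[CH2:4][O:3][S@:2](C)=O`

How high is the barrier for this step, and which number should I quote for it?

Start with what sits around the reacting atoms. C7 carries a tert-butoxy group and a double bond to the methylene end C9. C7 is also joined to C4, a methylene group that bears O3. O3 is joined to S2, and S2 carries a methyl group and an oxo oxygen. The step as drawn is `CC(C)(C)O[C:7](=[CH2:9])[CH2:4][O:3][S@:2](C)=O>>CC(C)(C)O[C:7]([CH2:9][S@@:2](C)(=O)=[O:3])=[CH2:4]`.

The step drawn here, read from left to right, is a [2,3] rearrangement of an allyl sulfinate to an allyl sulfone.

C9-S2 forms as a new bond, and C4-O3 breaks. C7-C4 rises to a double bond, C9-C7 drops to a single bond, and O3-S2 rises to a double bond. At the transition state the reacting atoms form a ring of five atoms.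

From these structures the forecaster expected the tert-butoxy group on C7 to ease the barrier. The forecaster pictured partial positive character spread over C4, C7 and C9 at the transition state, with the alkoxy group donating into it, but this was mistaken: an allyl cation's charge lies on its end carbons, here C4 and C9, so a group on the middle carbon cannot donate into it by resonance. The forecaster also argued that a polar transition state would get no help from solvent, and that this would keep the barrier from dropping too far. For the energy of the whole step, the forecaster reasoned that two single bonds to oxygen would be traded for a strong sulfur-oxygen double bond and a carbon-sulfur single bond. It thought the move of the alkene between two terminal positions would be roughly neutral. It concluded that the reaction should run clearly downhill.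

Now for the numbers. For everything that comes next, the level is ωB97M-V/def2-TZVP//B3LYP-D3(BJ)/def2-SVP in the gas phase and the energies are given in electronic energy, unless something else is named; a barrier is counted from the reactant at its lowest located minimum. The calculation gives the step a barrier in electronic energy above the reactant at its lowest located minimum at ωB97M-V/def2-TZVP//B3LYP-D3(BJ)/def2-SVP in the gas phase that comes to 43.2 kcal/mol. The blind forecast of 24.0 kcal/mol for the barrier in electronic energy above the reactant at its lowest located minimum at ωB97M-V/def2-TZVP//B3LYP-D3(BJ)/def2-SVP in the gas phase came out 19.2 kcal/mol too low.

That electronic figure is one way of quoting this saddle point, and there are others. With zero-point energy included, the step has a barrier in electronic energy with zero-point energy above the reactant at its lowest located minimum at ωB97M-V/def2-TZVP//B3LYP-D3(BJ)/def2-SVP in the gas phase that comes to 41.5 kcal/mol. Enthalpy brings a barrier in enthalpy above the reactant at its lowest located minimum at ωB97M-V/def2-TZVP//B3LYP-D3(BJ)/def2-SVP in the gas phase that comes to 41.4 kcal/mol. Free energy brings a barrier in free energy (harmonic, 1 atm) above the reactant at its lowest located minimum at ωB97M-V/def2-TZVP//B3LYP-D3(BJ)/def2-SVP in the gas phase that comes to 41.7 kcal/mol.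

The treatment of low modes after Grimme places each vibration's entropy between that of a harmonic oscillator and that of a free rotor, closer to the rotor the softer the vibration, while zero-point energy and enthalpy stay harmonic. That treatment yields a barrier in free energy (low modes after Grimme, 1 atm) above the reactant at its lowest located minimum at ωB97M-V/def2-TZVP//B3LYP-D3(BJ)/def2-SVP in the gas phase that comes to 41.7 kcal/mol.

The standard state is the remaining choice. The harmonic treatment then gives a barrier in free energy (harmonic, 1 M) above the reactant at its lowest located minimum at ωB97M-V/def2-TZVP//B3LYP-D3(BJ)/def2-SVP in the gas phase that comes to 41.7 kcal/mol. The low-mode treatment gives a barrier in free energy (low modes after Grimme, 1 M) above the reactant at its lowest located minimum at ωB97M-V/def2-TZVP//B3LYP-D3(BJ)/def2-SVP in the gas phase that comes to 41.7 kcal/mol.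

Now to where the step leads. The path has a reaction energy in electronic energy between the minima at the two ends of the path at ωB97M-V/def2-TZVP//B3LYP-D3(BJ)/def2-SVP in the gas phase that comes to -7.9 kcal/mol. It also has a reaction energy in electronic energy between the minima at the two ends of the path at B3LYP-D3(BJ)/def2-SVP in the gas phase that comes to 6.5 kcal/mol. The step shows a reaction energy in electronic energy between the separate, relaxed molecules of the two sides at ωB97M-V/def2-TZVP//B3LYP-D3(BJ)/def2-SVP in the gas phase that comes to -11.2 kcal/mol. The blind forecast of -22.0 kcal/mol for the reaction energy in electronic energy between the separate, relaxed molecules of the two sides at ωB97M-V/def2-TZVP//B3LYP-D3(BJ)/def2-SVP in the gas phase came out 10.8 kcal/mol too low.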